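`[RhH:4]<-1(<-[C-]#[O+])(<-[CH2:3]=[CH:5]1CN(C)C(=O)c1c(c2cnn(CCC#CC)c2nc1)N)(<-[P](C)(C)c1ccccc1)<-[C-:1]#[O+]`

We start at the metal and put what sits around Rh4 on the board: `[RhH:4]<-1(<-[C-]#[O+])(<-[CH2:3]=[CH:5]1CN(C)C(=O)c1c(c2cnn(CCC#CC)c2nc1)N)(<-[P](C)(C)c1ccccc1)<-[C-:1]#[O+]>>[Rh:4](<-[C-]#[O+])(<-[P](c1ccccc1)(C)C)(<-[C-:1]#[O+])[C@@H:5]([CH3:3])CN(C)C(=O)c1c(N)c2c(n(CCC#CC)nc2)nc1`. Arrows mark atoms through which ligands lend electrons to the metal, and arrows from neighbouring carbons stand for one side-on hold. In the starting complex Rh4 bears dimethylphenylphosphine and two carbon monoxide ligands. Rh4 also carries H4 as a hydride and the terminal alkene C3-C5, whose arm runs through a methylene to an amide nitrogen with a methyl group, and on to a fused pyrazole and pyridine pair bearing an amino group and an alkyne chain. The change drawn is an insertion of an alkene into a rhodium-hydrogen bond that gives the branched alkyl. As drawn, C3-H4 forms, and Rh4-H4 and Rh4-C3 break. The energies and structures were produced by the neural network potential OrbMol v2. At the start the alkene lies across the line from Rh4 to H4, so its turn is part of the climb.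

The forecaster saw the kind of step, the drawing and a short note on the start, and no number. It took the start for a crowded hydride with a full valence shell, where the carbon monoxide ligands pulled electron density away and loosened the alkene for its turn, while the phosphine, a moderate donor, kept the hydride mobile. It reasoned that the alkene had to rotate until C3 eclipsed Rh4-H4, at a cost counted in the barrier, before the hydride moved to the unsubstituted terminus. Placing the metal on the substituted C5 pushed the aminomethyl arm against the phosphine and carbonyls, and that led it to a somewhat higher barrier than for the linear path. The product looked like a square-planar alkyl that lost a ligand bond and gained a carbon-hydrogen bond, and it judged the step slightly uphill from secondary alkyl strain, with a beta agostic contact or a weak approach of the amide oxygen winning some energy back. It placed the saddle point early to central, as hydride transfer is facile and the step looked about thermoneutral, with Rh4-H4 stretching only a little and the distance from C3 to H4 still long.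

Now we turn to the calculation. OrbMol v2 approximates ωB97M-V/def2-TZVPD; a small network taught at this level on like steps corrected the electronic energies. One arrangement of the ligands was computed. Barriers start from the starting minimum, in gas-phase electronic energy. The insertion has a barrier of 14.8 kcal/mol. One starting conformer underlies the barrier. For the barrier the forecast was 13.0 kcal/mol, 1.8 kcal/mol too low. The second minimum sits 6.2 kcal/mol below the first. The guess of 3.0 kcal/mol for end minus start was 9.2 kcal/mol too high. The alkyl then faces an activation barrier of 21.0 kcal/mol for the way back. Electronic energies contain no zero-point energy, while a hydrogen moves in this step.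

What does the migrating hydrogen do on its way across? In the starting form Rh4-H4 is 1.57 Å, at the top of the barrier 1.63 Å. For Rh4-H4 at the saddle point the guess came to 1.64 Å, 0.01 Å too long. C3-H4 is 1.61 Å at the top of the barrier and 1.09 Å in the final form. On C3-H4 in the transition structure the forecaster offered 1.72 Å, which is 0.11 Å too long. We follow the alkene carbons next. Rh4-C3 measures 2.26 Å at the top of the barrier. Rh4-C5 is 2.16 Å at the top of the barrier. C5-C3 is 1.39 Å in the starting form, 1.42 Å at the top of the barrier and 1.53 Å in the final form. Two angles complete our sketch of the saddle. At the top of the barrier the angle C5-Rh4-H4 comes to 80°, and at the top of the barrier the angle Rh4-H4-C3 comes to 89°. The carbonyl carbon we labelled C1 gives us a further track. In the starting form Rh4-C1 is 1.93 Å, at the top of the barrier 1.97 Å, in the final form 1.90 Å.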